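The question is which bonds change in the step `c1(F)ccc(c(Cl)c1)[C@@H]1C(C(OCC)=O)=C2N([CH2:2]CC2)C(=N1)c1ncccc1.c1cc2C([N:5]([O:4])C(=O)c2cc1)=O>>c1(ccc([C@H]2N=C(c3ncccc3)N3C(=C2C(OCC)=O)CC[CH:2]3)c(c1)Cl)F.[N:5]1([OH:4])C(c2c(C1=O)cccc2)=O`, how long they are at the transition state, and how high the barrier is.

C2 is a ring methylene carbon of the fused five-membered ring and is bonded directly to the ring nitrogen. O4 sits on N5, and N5 stands between the two carbonyl groups of the phthalimide oxyl. H2-O4 forms and C2-H2 breaks. This is a hydrogen atom transfer to the phthalimide N-oxyl radical.

The forecaster had the drawings, the changing bonds, the method and what was asked, and no number. The forecaster reasoned that the nitrogen lone pair next to C2 should stabilise the carbon radical formed there. It reasoned that this lone pair was heavily committed to the amidine unit and the ester group, so the usual activation should be weakened. The forecaster judged the C2-H2 bond to be close in strength to the oxygen-hydrogen bond of the product. It expected the barrier to come mainly from the intrinsic demand of a carbon-to-oxygen hydrogen transfer, with small help from the driving force. The forecaster expected a central transition state. It reasoned that an oxygen-hydrogen bond should be intrinsically shorter than a carbon-hydrogen bond and that H2-O4 should be the shorter bond at the transition state.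

The computed geometries give C2-H2 of length 1.09 Å at the path's reactant end and 1.25 Å for H2-O4 and 1.31 Å for C2-H2 in the transition structure. The oxygen side shows an H2-O4 distance of 0.98 Å at the path's product end. The blind guess of 1.20 Å for H2-O4 in the transition state is 0.05 Å shorter than the calculated value. For the breaking bond, the forecast of 1.30 Å for C2-H2 is 0.01 Å shorter than the calculated value. Turning to the oxyl group, the optimised structures have N5-O4 at 1.25 Å at the path's reactant end, N5-O4 at 1.33 Å at the saddle and N5-O4 at 1.36 Å at the product end.

Now the height of the step. The measure is gas-phase electronic energy, from the complex of both partners. Behind the coordinates and energies stands a neural network potential, OrbMol v2. The potential imitates ωB97M-V with def2-TZVPD. Every electronic energy holds a correction from a small network trained on like steps at the potential's target DFT level. The step has a barrier of 22.0 kcal/mol. The blind forecast of 12.0 kcal/mol for the barrier lies 10.0 kcal/mol under the calculated value. For the products, the calculation returns an energy change of 12.0 kcal/mol between the minima at either end, where the products remain together as one complex. At this level and between these complexes, the step lies further uphill than the forecast of similar bond strengths and small help from the driving force implied. The start is one located arrangement of the partners, in one conformer, which need not be the lowest. Zero-point energy is not part of the electronic energies, while a hydrogen moves in this step.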